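`C[C:8]1=[CH:3][C:1](=O)[C@:5]1(C)c1ccoc1`

Bonds to keep track of, by their labels: C1-C5, C1-C3, C8-C5 and C3-C8, in `C[C:8]1=[CH:3][C:1](=O)[C@:5]1(C)c1ccoc1>>C/[C:8]([CH:3]=[C:1]=O)=[C:5](/C)c1ccoc1`.

As drawn, from left to right, this step is an electrocyclic ring opening of a cyclobutenone to a vinylketene.

The reactant `C[C:8]1=[CH:3][C:1](=O)[C@:5]1(C)c1ccoc1` is built on a four-membered ring of carbons, with C1, C3, C8 and C5 in that order around it. C1 is the ketone carbon: it has its double bond to oxygen outside the ring, and its ring neighbours are C3 and C5. C3 carries the one hydrogen on the ring. C3 and C8 share the ring's double bond, and C8 carries a methyl group. C5 is the saturated ring carbon and the stereocentre. Beyond its ring neighbours C1 and C8, it carries a methyl group and a furan ring, attached through a beta carbon of the furan. All four neighbours of C5 are carbons.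

Now the changes. As drawn, no connection between atoms forms here, and the one connection lost is C1-C5, which breaks. The other three bonds remain connections and change their order. C1-C3 rises to a double bond. C8-C5 rises to a double bond. C3-C8 drops to a single bond.

The product `C/[C:8]([CH:3]=[C:1]=O)=[C:5](/C)c1ccoc1` is an open chain, and its four-membered ring is gone. C1 now bears only C3 and the oxygen, with a double bond to each: this is the ketene end. C5 is no longer a stereocentre. The new double bond between C8 and C5 is drawn with its two methyl groups trans, so the furan ring on C5 and the methyl group on C8 lie on the same side.

Counted from the minimum at the reactant end of the path; in this class one molecule passes through the saddle point; all at B3LYP-D3(BJ)/def2-SVP, geometries and harmonic frequencies too, as an ideal gas at 298.15 K and 1 atm.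

A Gibbs free energy of activation adds to the electronic barrier the changes in zero-point energy, thermal enthalpy and, times minus the temperature, entropy.

A correction of -1.2 kcal/mol leads from 25.1 kcal/mol in electronic energy to 23.9 kcal/mol in free energy.

Over 96 counted reactions of the class: a median of -1.4 kcal/mol, -2.0 kcal/mol to -1.0 kcal/mol for four in five; here it lies inside that range.

Taking 1.4 kcal/mol off the electronic barrier of each of these reactions gave the one in free energy to within 0.6 kcal/mol in at least four cases in five: the margin to keep.

25.1 kcal/mol less 1.4 kcal/mol leaves 23.7 kcal/mol; computed: 23.9 kcal/mol; the gap, 0.2 kcal/mol, lies inside the margin.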